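`CC(=O)[N-:7]/[N+:4](C)=[N:9]/C.CC[C:6]#[CH:5]`

Two new bonds have to be made, N9-C5 and N7-C6, and nothing is drawn as breaking: `CC(=O)[N-:7]/[N+:4](C)=[N:9]/C.CC[C:6]#[CH:5]>>CC[C:6]1=[CH:5][N:9](C)[N:4](C)[N:7]1C(C)=O`. N9-N4 drops to a single bond. C5-C6 goes from triple to double in the drawing. The ring that closes holds five atoms: N9, N4, N7, C6 and C5. C6 carries the ethyl group, C5 its hydrogen, N7 the acetyl group, and N4 and N9 a methyl group each.

The step drawn here, read from left to right, is a 1,3-dipolar cycloaddition of an azimine to an alkyne.

That settles the structures. Now I want the height of the climb to the saddle point. Which kind of energy do I quote? From which zero do I count? I fix a convention now: barriers are counted from the separated molecules; unless something else is named they are given in electronic energy, in the gas phase, at ωB97M-V/def2-TZVP//B3LYP-D3(BJ)/def2-SVP.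

I start with a barrier in electronic energy above the separated molecules at ωB97M-V/def2-TZVP//B3LYP-D3(BJ)/def2-SVP in the gas phase that comes to 10.9 kcal/mol. The next kind gives a barrier in electronic energy with zero-point energy above the separated molecules at ωB97M-V/def2-TZVP//B3LYP-D3(BJ)/def2-SVP in the gas phase that comes to 12.1 kcal/mol. The enthalpy of activation is the heat content of the saddle point minus that of the reactants, with vibrational and thermal terms included. For this step I write down a barrier in enthalpy above the separated molecules at ωB97M-V/def2-TZVP//B3LYP-D3(BJ)/def2-SVP in the gas phase that comes to 11.4 kcal/mol. I take free energy next and note a barrier in free energy (harmonic, 1 atm) above the separated molecules at ωB97M-V/def2-TZVP//B3LYP-D3(BJ)/def2-SVP in the gas phase that comes to 25.6 kcal/mol. I swap the treatment of the low modes and get a barrier in free energy (low modes after Grimme, 1 atm) above the separated molecules at ωB97M-V/def2-TZVP//B3LYP-D3(BJ)/def2-SVP in the gas phase that comes to 25.7 kcal/mol. I go back to the harmonic treatment, swap the standard state and get a barrier in free energy (harmonic, 1 M) above the separated molecules at ωB97M-V/def2-TZVP//B3LYP-D3(BJ)/def2-SVP in the gas phase that comes to 23.7 kcal/mol. With both swaps I have a barrier in free energy (low modes after Grimme, 1 M) above the separated molecules at ωB97M-V/def2-TZVP//B3LYP-D3(BJ)/def2-SVP in the gas phase that comes to 23.8 kcal/mol.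

So far I have counted from the separated molecules. Now the zero moves. The two partners also form a complex, the minimum at the reactant end of the path. Counted from there, the step has a barrier in electronic energy above the complex of the two partners at ωB97M-V/def2-TZVP//B3LYP-D3(BJ)/def2-SVP in the gas phase that comes to 17.3 kcal/mol. Free energy from that minimum gives a barrier in free energy (harmonic, 1 M) above the complex of the two partners at ωB97M-V/def2-TZVP//B3LYP-D3(BJ)/def2-SVP in the gas phase that comes to 20.4 kcal/mol.

I also want the gap between the two zeros. Counted from the complex of the two partners the barrier in electronic energy at B3LYP-D3(BJ)/def2-SVP in the gas phase is 9.2 kcal/mol higher than counted from the separated molecules. The depth of the complex is no sharp number here: in a double-zeta basis close partners borrow each other's basis functions, and that lowers both the complex and the transition state by a few kcal/mol against the separated molecules.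

Where does the step lead? The step shows a reaction energy in electronic energy between the minima at the two ends of the path at B3LYP-D3(BJ)/def2-SVP in the gas phase that comes to -51.6 kcal/mol. The path has a reaction energy in electronic energy between the minima at the two ends of the path at ωB97M-V/def2-TZVP//B3LYP-D3(BJ)/def2-SVP in the gas phase that comes to -52.0 kcal/mol.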